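`C[C:6]#[N+:4][S-:2].c1coc([C:8]2=[CH:5]CCC2)n1>>C[C:6]1=[N:4][S:2][C@@H:5]2CCC[C@:8]12c1ncco1`

`[CH:6]#[N+:4][S-:2].c1coc([C:8]2=[CH:5]CCC2)n1>>c1coc([C@@:8]23CCC[C@@H:5]2[S:2][N:4]=[CH:6]3)n1`

One class holds both reactions shown: taken from left to right as drawn, either one is a 1,3-dipolar cycloaddition of a nitrile sulfide to an alkene.

The single change between the two reactions is the group on C6: a methyl group in the methyl member, a hydrogen atom in the hydrogen member. Two molecules stand on the left-hand side of each reaction. One is the nitrile sulfide, a chain of C6, N4 and S2 with a formal positive charge on N4 and a formal negative charge on S2. The other, in both members, is a cyclopentene whose ring double bond joins C8 and C5, with an oxazole ring bonded to C8. The right-hand side of each reaction holds one uncharged molecule with two fused five-membered rings and the oxazole ring as a substituent. Two bonds form, C6-C8 and S2-C5, and these close the new ring of C6, N4, S2, C5 and C8. C8-C5 drops to a single bond and is the bond shared by the fused rings. C6-N4 is drawn as a triple bond on the left-hand side and as a double bond on the right-hand side. No bond between the labelled atoms is gone, and the formal charges on N4 and S2 are absent from the right-hand side. The changed group is bonded directly to C6 on both sides, and C6 is an atom whose bonds change: on the left-hand side it sits next to N4, and on the right-hand side next to both N4 and C8.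

Only the medium changes; the reaction energies stay electronic and at B3LYP-D3(BJ)/def2-SVP; right-hand side less left-hand side, taken between the separate, relaxed molecules of the two sides: that is either member's reaction energy; reactants and products keep their gas-phase structures, and the solvent model is applied to these in a single-point calculation; which member has the lower, that is the more negative, reaction energy is said only for differences above 1.0 kcal/mol. Taken in the gas phase, the reaction energy is -39.9 kcal/mol in the methyl member's case and -42.7 kcal/mol in the hydrogen member's; the two differ by 2.8 kcal/mol, with the hydrogen member the lower. In a conductor-like polarizable continuum model of acetonitrile the reaction energy of the methyl member is -36.0 kcal/mol and that of the hydrogen member -40.3 kcal/mol; the two differ by 4.3 kcal/mol, with the hydrogen member the lower. The difference, the hydrogen member's reaction energy less the methyl member's, is itself a reaction energy: that of a formal exchange, the hydrogen member's reaction run forwards and the methyl member's run backwards. Between the gas phase and the conductor-like model of acetonitrile the shifts in reaction energy are +3.9 kcal/mol for the methyl member, +2.4 kcal/mol for the hydrogen member: the difference goes from -2.8 kcal/mol to -4.3 kcal/mol, a change of 1.5 kcal/mol. From 621 reactions of this class 1,131 pairs were formed and counted: the median sizes are 2.7 kcal/mol for the shift of a reaction energy and 0.8 kcal/mol for the change of a difference; in eight pairs out of ten the change stays at 1.6 kcal/mol or less; ranking is possible in the gas phase for 879 pairs: in the conductor-like model of acetonitrile the ranking comes out the same in 811, opposite in 2, too close to call in 66; this pair is part of that count. For one more pair from the class, take the difference as it stands in the gas phase and use that value in the conductor-like model of acetonitrile: eight pairs out of ten stay within 1.6 kcal/mol; in 811 of the 879 ranked pairs the lower member stays the same; for a single reaction energy the median shift is 2.7 kcal/mol, two times the difference's 0.8 kcal/mol or more; the accuracy of the continuum model is not what these counts test. For this pair the rule is off by 1.5 kcal/mol, a miss within the 1.6 kcal/mol that covers eight pairs in ten; and the hydrogen member keeps the lower reaction energy from the gas phase to the conductor-like model of acetonitrile.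

How often such an estimate holds was counted on some computed cases of the class; for further cases it may hold less often.

With the geometries unchanged, a better level, ωB97M-V/def2-TZVP, gives gas-phase reaction energies of -48.2 kcal/mol for the methyl member and -50.9 kcal/mol for the hydrogen member.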